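Notes to self, groups first, straight from the drawing: `COc1cc[c:4]([N:7]=[N+:5]=[N-:2])[n:6]n1>>COc1cc[c:4]2[n:7][n:5][n:2][n:6]2n1`. The step drawn here, read from left to right, is an azide-tetrazole ring closure. The reactant is a pyridazine, a six-membered ring of four carbons and two adjacent nitrogens. C4 carries the azide group through N7; the chain runs on to N5, drawn with the plus charge, and ends at N2, drawn with the minus charge. Next to C4 in the ring stands N6, whose other ring neighbour is the unlabelled nitrogen. That unlabelled nitrogen is bonded to the ring carbon with the methoxy group, and two ring carbons, each with one hydrogen, link the methoxy carbon to C4. The product is a fused bicycle: a five-membered ring shares one edge with a six-membered ring. The five-membered ring holds four nitrogens and one carbon. Going round it from C4 gives N7, N5, N2 and N6, and C4-N6 is the shared edge. N6-N2 is the one new bond, joining the end of the chain to the ring nitrogen. No bond is gone on the product side. The product is drawn with no formal charges.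

A reaction energy is the difference between the reactant and the product, each at its lowest located minimum; the two levels differ in how the energy is computed, not in the structures: the geometries are those of B3LYP-D3(BJ)/def2-SVP; electronic energies in the gas phase are used throughout. The reaction energy of this step is -5.5 kcal/mol at B3LYP/def2-SVP, -6.1 kcal/mol at B3LYP-D3(BJ)/def2-SVP; the shift is -0.6 kcal/mol. Within the class, over 401 counted steps, the shift has its median at -0.8 kcal/mol; -1.2 kcal/mol to -0.3 kcal/mol holds eight of ten; among those counted, this step lies inside that span. With a further step of this class in hand, the estimate of the reaction energy at B3LYP-D3(BJ)/def2-SVP is the value at B3LYP/def2-SVP less 0.8 kcal/mol, with a margin of 0.5 kcal/mol, that span's farthest reach from its median; what the margin covers is the shift's spread among the counted steps, not the error of either level. For this step the rule yields -5.5 kcal/mol less 0.8 kcal/mol, that is -6.3 kcal/mol, where B3LYP-D3(BJ)/def2-SVP gives -6.1 kcal/mol, a gap of 0.2 kcal/mol, inside the margin.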